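The bonds to be made and broken can be read from the labelled reaction `C[n:4]1[n:1][c:3](-c2ccncc2)[o:8][c:2]1=O>>C[N-:4][N+:1]#[C:3]c1ccncc1.O=[C:2]=[O:8]`. As drawn, from left to right, this step is a loss of carbon dioxide from a 1,3,4-oxadiazol-2(3H)-one to a nitrile imine.

Start with what has to go. Two bonds break, C3-O8 and N4-C2, and both are ring bonds of the reactant `C[n:4]1[n:1][c:3](-c2ccncc2)[o:8][c:2]1=O`. That ring has five atoms. Going round it, N4 is joined to N1, N1 to C3, C3 to O8, O8 to C2, and C2 back to N4. No bond forms between atoms that start apart. Everything that gets made in this step is extra bonding between neighbours already joined in the ring.

The two cuts divide the ring into two pieces of unequal size. C2 and O8 stay bonded and leave as one small molecule, `O=[C:2]=[O:8]`. C2 also carries a carbonyl oxygen in the reactant, and that oxygen stays where it is and becomes the other oxygen of the carbon dioxide. C2-O8 rises to a double bond. In the drawn product, C2 has two double bonds to oxygen and nothing else attached.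

The larger piece is `C[N-:4][N+:1]#[C:3]c1ccncc1`. It keeps the three ring atoms N4, N1 and C3 as an open chain. C3-N1 is drawn there as a triple bond. N1 carries a formal plus charge and N4 a formal minus charge, whereas the reactant as drawn has no formal charges at all.

Now for what sits on the reacting atoms. N4 bears the methyl group, at the start and at the end of the step, and in the reactant it is also the ring neighbour of the carbonyl carbon C2. C3 bears a pyridine ring, joined through the carbon opposite the pyridine nitrogen. None of the bonds of that pyridine ring are on the list of changes, and it goes across intact. N1 and O8 carry no group of any kind. None of the five ring atoms has a hydrogen on it. All the hydrogens sit on the methyl group and the pyridine ring, and none of them moves.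

A path was followed from the saddle point down to both ends, with the ring at one end and the two separate products at the other.

At B3LYP-D3(BJ)/def2-SVP in the gas phase: electronic energies, counted from the minimum at the reactant end of the path; a bond's progress is the share made of its change in Wiberg bond order between the path's two ends. The step has a barrier of 55.5 kcal/mol and a reaction energy of +42.6 kcal/mol. The saddle point in numbers: C3-O8 2.45 Å (bond order 0.12) and N4-C2 1.69 Å (bond order 0.59). At the saddle point the two breaking bonds have come 69% of their way on the mean; its class, 89 steps computed alike, has a median of 70%, with eight of ten from 68% to 70%: this step lies at the lower edge of that span, within a point of its end. Of these steps the half with a reaction energy of +38.3 kcal/mol or under has its saddle points at a median of 70%, the other half at 69%: within a point of each other: in this class the two halves do not part; this step is of the more uphill half. Beside two other classes computed alike, from the most downhill on, each with its median reaction energy and the median of how far the bonds have come at its saddle points: 180 steps of the kind a hydride shift from boron to carbon in the Lewis adduct of a borane and a carbonyl compound: -37.6 kcal/mol, 11%; 202 steps of the kind a 1,3-dipolar cycloaddition of an azimine to an alkene: -29.3 kcal/mol, 39%; this step's own class, 89 steps: +38.3 kcal/mol, 70%. In 99 of every 100 steps of this step's class the bond that stands in C3-O8's place is further along at the saddle point than the one in N4-C2's, in 0 the other way round; in 1 the two are level or no call can be made; in this step C3-O8 is the further along. On a next step of this step's class allow for 2 points to either side of the class's median: eight of ten or more of its steps lie within that.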